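`[Rh+2:4]<-1<-2<-3<-4(<-[n:6]5n6c(c(C(CC)CC)cc6C)c(=O)[nH]c5-c5c(C)cc(OC)c[cH:3]5)([O:2]C(C(C)(C)C)=[O:1])<-[cH]5[cH]4[cH-]1[cH]3[cH]52`

The organic partner is a pyrrole ring fused to a triazinone ring, with an aryl group on the carbon beside N6, and it is bound to the metal Rh4 through N6: `[Rh+2:4]<-1<-2<-3<-4(<-[n:6]5n6c(c(C(CC)CC)cc6C)c(=O)[nH]c5-c5c(C)cc(OC)c[cH:3]5)([O:2]C(C(C)(C)C)=[O:1])<-[cH]5[cH]4[cH-]1[cH]3[cH]52>>[Rh+2:4]1<-2<-3<-4<-5(<-[O:2]=C(C(C)(C)C)[OH:1])(<-[cH]6[cH]2[cH-]3[cH]5[cH]46)<-[n:6]2c([nH]c(=O)c3n2c(C)cc3C(CC)CC)-c2c(C)cc(OC)c[c:3]12`. As drawn, the step is a metalation of an aromatic carbon by rhodium, with the proton passed to a bound carboxylate. The triazinone ring holds N6, another nitrogen shared with the pyrrole ring, a carbonyl carbon, and a nitrogen that bears hydrogen. The pyrrole ring carries a methyl group on the carbon beside the shared nitrogen, and a branched pentyl group attached through its central carbon on the far side. The aryl ring bears a methyl group on one ortho carbon and a methoxy group para to the link between the rings, while its other ortho carbon is C3, which holds H3. The ligands on Rh4 at the start include cyclopentadienyl and pivalate. A neural network potential named OrbMol v2 produced the structures and energies. As drawn, Rh4-C3 and H3-O1 form, and C3-H3 breaks. The carboxylate carbon bears a tertiary butyl group and joins O2, attached to Rh4, with O1, the atom that receives H3. The whole is a cation with one charge, computed without a counterion. The start is the form with one arm of the carboxylate free, and the cost of reaching it from the chelate is left out.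

The drawing gives the connections and leaves the motion open. How far from C3 does Rh4 stand at each point, and how far has H3 left its carbon when the barrier is reached? In the starting form Rh4-C3 is 2.75 Å, at the top of the barrier 2.22 Å, in the final form 2.01 Å. In the starting form C3-H3 is 1.08 Å, at the top of the barrier 1.29 Å. How far has the new bond to O1 formed at that point? H3-O1 runs from 1.37 Å at the top of the barrier to 0.98 Å in the final form. How straight is the path of H3 between C3 and O1? At the top of the barrier the angle C3-H3-O1 comes to 162°. What becomes of the contact between the metal and O2? Rh4-O2 goes from 2.02 Å through 2.06 Å at the top of the barrier to 2.15 Å. In the final form O2 is the carbonyl oxygen of a bound pivalic acid, and O1 carries the former H3. What shape does the new ring containing Rh4, N6 and C3 take around the metal? The angle N6-Rh4-C3 is 77° at the top of the barrier and 79° in the final form, and at the top of the barrier the angle O2-Rh4-C3 comes to 102°.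

What does the passage cost, and where does it end? OrbMol v2 aims to copy ωB97M-V/def2-TZVPD, and a small network trained at that level on like steps corrected its electronic energies. Zero-point energy is not part of the electronic energies, while a hydrogen moves in this step. Gas-phase electronic energy is meant, counted from the starting form. The path crosses a saddle point 9.2 kcal/mol above the start. A single starting conformer stands behind the barrier. Counted from the start, the final form is 10.3 kcal/mol lower.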